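The forecaster could see the structures and the bonds that change, and it could see no number from the calculation. The reaction as drawn is `Cl[C:8]1=[CH:4]C[CH:5]=[CH:1]1.C/[N:3]=[CH:2]/c1cccc(F)c1>>C[N:3]1[C@H:5]2C[C@H:4]([C:8](Cl)=[CH:1]2)[C@H:2]1c1cccc(F)c1`.

As drawn, from left to right, this step is a hetero-Diels-Alder reaction of a diene with a heterodienophile.

Partner A is `Cl[C:8]1=[CH:4]C[CH:5]=[CH:1]1`, which bears C1, C4, C5 and C8, and partner B is `C/[N:3]=[CH:2]/c1cccc(F)c1`, which bears C2 and N3. In partner A, double bonds join C4 to C8 and C1 to C5, and C8 carries the chlorine. In partner B, the double bond joins C2 to N3, with a methyl group on N3 and a fluorinated phenyl ring on C2. Two bonds form, C4-C2 and C5-N3. C8-C1 rises to a double bond, while C4-C8, C1-C5 and C2-N3 each drop to a single bond.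

What barrier could be read from these drawings? The forecaster judged that nothing would withdraw electron density from the double bond of partner B, which is not quite right, as the fluorinated phenyl ring has a weak inductive pull. It reasoned that the chlorine would not make partner A strongly nucleophilic. With neither partner pushing hard, the barrier should be high. The forecaster thought that joining two molecules into one rigid arrangement would add a large entropic cost.

How should the two new bonds compare at the saddle point? The forecaster argued that C2 should be the electrophilic end of partner B. It reasoned that C4 should be the more nucleophilic end of partner A, and that C4-C2 should therefore form ahead of C5-N3. The nitrogen lone pair should also repel the diene at long range. C5-N3 was thus expected to be clearly the longer contact.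

Where should the saddle point lie along the path? The forecaster assumed a moderately exergonic reaction with roughly evenly developed bonds, and it concluded that the transition state would be central.

Now for the height of the climb. What follows is free energy (low modes after Grimme, 1 M) at ωB97M-V/def2-TZVP on geometries from B3LYP-D3(BJ)/def2-SVP in the gas phase, with each barrier counted from the separated molecules, wherever nothing else is named. The overall balance of the step comes to a -0.2 kcal/mol reaction energy between the separate, relaxed molecules of the two sides, in free energy (low modes after Grimme, 1 M) at ωB97M-V/def2-TZVP//B3LYP-D3(BJ)/def2-SVP in the gas phase. A first figure for the climb is a 16.9 kcal/mol barrier above the separated molecules, in electronic energy at B3LYP-D3(BJ)/def2-SVP in the gas phase. One set of structures, the saddle point and the minima on both sides as optimised at B3LYP-D3(BJ)/def2-SVP, gives a barrier in free energy (low modes after Grimme, 1 M) above the separated molecules in the gas phase of 31.7 kcal/mol at B3LYP-D3(BJ)/def2-SVP, 33.0 kcal/mol at M06-2X/6-31G(d), 36.8 kcal/mol at M06-2X/def2-TZVP, 28.6 kcal/mol at PBE0-D3(BJ)/def2-SVP and 36.6 kcal/mol at ωB97M-V/def2-TZVP. The blind forecast of 32.0 kcal/mol for the barrier in free energy (low modes after Grimme, 1 M) above the separated molecules at ωB97M-V/def2-TZVP//B3LYP-D3(BJ)/def2-SVP in the gas phase was 4.6 kcal/mol too low.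

What does reaching the saddle point cost each partner? The electronic distortion energy of partner B at B3LYP-D3(BJ)/def2-SVP in the gas phase, 15.0 kcal/mol, is smaller than that of partner A, 22.6 kcal/mol. The same structure carries an electronic interaction energy of -20.8 kcal/mol between the two distorted partners at the transition state at B3LYP-D3(BJ)/def2-SVP in the gas phase.

Which pairing of frontier orbitals has the narrower gap? The gap from the HOMO of partner B to the LUMO of partner A at B3LYP-D3(BJ)/def2-SVP, 5.9 eV, is larger than the gap from the HOMO of partner A to the LUMO of partner B at B3LYP-D3(BJ)/def2-SVP, 4.7 eV.

What does the path look like? The path has a single stage. Its transition state has the reacting atoms in a ring of six atoms, and the arrangement is exo.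

How long are the new bonds there? The finished bonds stand in the calculation as C4-C2 at 1.58 Å at the product end of the path and C5-N3 at 1.49 Å. The optimised saddle point has C4-C2 at 2.19 Å at the transition state. The forecast of 2.15 Å for C4-C2 was 0.04 Å too short, which counts as a hit. The carbon-nitrogen contact in that structure comes out as C5-N3 at 2.00 Å. For this contact, the forecast of 2.40 Å for C5-N3 was 0.40 Å too long.

How far have charge and bonding moved by then? By bond order is meant the Wiberg bond order in the IAO basis, by charge the IAO charge, at B3LYP-D3(BJ)/def2-SVP. On the charge side, partner A has given up 0.12 e of charge at the transition state, and partner B has taken up 0.12 e of charge at the transition state. The forming bonds show a bond order of 0.40 for C4-C2 at the transition state and a bond order of 0.46 for C5-N3. The ring of partner A shows a bond order of 1.42 for C8-C1, a bond order of 1.37 for C4-C8 and a bond order of 1.34 for C1-C5. Partner B shows a bond order of 1.41 for C2-N3. C4-C2 has made 42% of its change in bond order, and C5-N3 has made 48% of its change in bond order. The forecast that C4-C2 would form ahead, with C5-N3 the longer contact, does not hold. The two forming bonds have made 45% of their change in bond order on average.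

On the place of the saddle point along the path, the blind forecast that the transition state would be central holds: the saddle point is central.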